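In `C=[C:3](C)[CH:7]=O` the formyl carbon C7 sits directly on C3, and C3 also carries a methyl group and a terminal methylene, so C3 bears no hydrogen and is joined to three carbons. In the second partner, `N/[CH:5]=[CH:4]\O`, each carbon of the double bond carries one heteroatom group: C5 bears an amino group and C4 bears a hydroxyl group. The reaction as drawn is `C=[C:3](C)[CH:7]=O.N/[CH:5]=[CH:4]\O>>C=[C:3](C)[CH:4](O)[CH:5](N)[CH:7]=O`. Comparing the two sides, C3-C4 forms, C7-C5 forms and C3-C7 breaks, while C4-C5 drops to a single bond. The formyl carbon thus moves from C3 to C5, and C4 attaches to C3. In the drawn product, `C=[C:3](C)[CH:4](O)[CH:5](N)[CH:7]=O`, C4 carries the hydroxyl group and C5 carries the amino group, and the aldehyde now stands on C5. The methylene and methyl group stay on C3. At the transition state the reacting atoms C3, C4, C5 and C7 form a ring of four atoms.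

The forecaster reasoned that the amino group would be the stronger donor, and it concluded that C4 would act as the nucleophilic carbon. It expected the other partner to accept a nucleophile mainly at its terminal methylene, so bond formation at C3 should be reluctant. The forecaster pictured the weakening of C3-C7 as the driving force for that bond formation, with the formyl fragment migrating as an acyl-anion-like unit toward C5. It expected C3-C4 to form first and furthest, and it expected iminium character to build at C5. Only afterwards should C3-C7 lengthen decisively, and C7-C5 should close on the same downhill side. The forecaster concluded that the path would pass through one saddle but would run in two stages. The forecaster reasoned that attack at the substituted carbon and a formal acyl migration would both be intrinsically costly. The forecaster judged that a moderate release of energy and staggered bond changes should place the transition state midway along the path.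

Now to the calculation. Here the level is B3LYP-D3(BJ)/def2-SVP in the gas phase and the energies are given in electronic energy, unless something else is named; a barrier is counted from the complex of the two partners. Bond orders are Wiberg bond orders in the IAO basis.

On the climb, the atoms to watch are C3, C4, C5 and C7, together with the three bonds that join them. 26% into the stretch of the path in which the bonds change, the electronic energy at B3LYP-D3(BJ)/def2-SVP in the gas phase stands at 29.3 kcal/mol above the complex of the two partners; C3-C4 is 2.45 Å long (bond order 0.04), C7-C5 is 1.94 Å long (0.39), C3-C7 is 1.54 Å long (0.95).

The next question concerns the saddle point. Where does the transition state lie? The transition state lies at 60% of the stretch of the path in which the bonds change. The blind forecast that the transition state would be central holds: judged by how far the bond changes have come, the transition state is central.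

How do the bonds compare at that geometry? C7-C5 is further along than C3-C7 at the transition state, and at the transition state, C3-C4 is less advanced than C7-C5.

How high is the saddle? The climb comes out as a barrier in electronic energy above the complex of the two partners at B3LYP-D3(BJ)/def2-SVP in the gas phase that comes to 51.5 kcal/mol. Beside it stands a barrier in electronic energy above the complex of the two partners at ωB97M-V/def2-TZVP//B3LYP-D3(BJ)/def2-SVP in the gas phase that comes to 53.6 kcal/mol. On the height, the blind forecast of 38.0 kcal/mol for the barrier in electronic energy above the complex of the two partners at B3LYP-D3(BJ)/def2-SVP in the gas phase came out 13.5 kcal/mol too low.

In what sequence do the bonds change along the stretch? Along the path C7-C5 changes before C3-C4, and along the path C7-C5 changes before C3-C7. The forecast that C3-C4 would form first and furthest, with C7-C5 closing only afterwards, does not hold. Turning to the pair that shares C3, the blind forecast that C3-C4 would change before C3-C7 along the path stays open: the calculation does not settle it.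

Next comes the overall shape of the path. The forecast that the path would run in two stages does not hold: the path has a single stage.

Past the saddle, attention returns to the same three bonds on the descent. 76% into the stretch of the path in which the bonds change, the electronic energy at B3LYP-D3(BJ)/def2-SVP in the gas phase stands at 42.0 kcal/mol above the complex of the two partners; C3-C4 is 1.88 Å long (bond order 0.67), C7-C5 is 1.55 Å long (0.91), C3-C7 is 1.98 Å long (0.30). The point at 76% of that stretch is not the path's end: its energy stands 54.0 kcal/mol above the minimum at the product end of the path. The calculation gives a reaction energy in electronic energy between the minima at the two ends of the path at B3LYP-D3(BJ)/def2-SVP in the gas phase that comes to -12.0 kcal/mol.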